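Which groups sit on the reacting atoms of `N#C[C:2]#[N+:6][O-:5].O=C[C:3](Cl)=[CH2:1]>>N#C[C:2]1=[N:6][O:5][C@:3](Cl)(C=O)[CH2:1]1`? A cyano group sits on C2, while a chlorine atom and a formyl group both sit on C3. C1 is a methylene end with two hydrogens and no other group.

As drawn, from left to right, this step is a 1,3-dipolar cycloaddition of a nitrile oxide to an alkene.

What is each molecule? The nitrile oxide `N#C[C:2]#[N+:6][O-:5]` is an open chain: the cyano group, then C2, then N6, then O5. C2 is triple-bonded to N6 and carries no hydrogen. N6 bears a formal positive charge and O5 a formal negative charge. The alkene `[CH2:1]=[C:3](Cl)C=O` has its double bond between C1 and C3, and C3 carries no hydrogen.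

Which atoms of one molecule meet which atoms of the other? The carbon end of the nitrile oxide meets the methylene end of the alkene, and the oxygen end meets the carbon that holds the chlorine atom and the formyl group. Two bonds form: C2-C1 and O5-C3.

What becomes of the multiple bonds between the reacting atoms? C2-N6 drops to a double bond. C1-C3 drops to a single bond. The cyano group and the formyl group keep their own bonds as drawn, and the chlorine atom stays on C3. No hydrogen moves and no atom leaves, so the product holds every atom of both molecules.

What is new in the product? It holds a ring of five atoms, running C2, N6, O5, C3, C1, and N6 and O5 carry no formal charge. C3 now bears four different groups, namely O5, C1, the chlorine atom and the formyl group, and it is drawn as a stereocentre with one configuration.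

Both barriers count from the separated molecules, at B3LYP-D3(BJ)/def2-SVP, with geometries and harmonic frequencies of that level, as ideal gases at 298.15 K and 1 atm each; in this class two molecules meet at the saddle point. A Gibbs free energy of activation adds to the electronic barrier the changes in zero-point energy, thermal enthalpy and, times minus the temperature, entropy. The barrier goes from 7.5 kcal/mol in electronic energy to 18.5 kcal/mol in free energy: by +11.0 kcal/mol. Two molecules become one unit at the saddle point, so free motion turns into vibration: the entropy term alone comes to +11.2 kcal/mol. 1,460 reactions of the class are counted: their median correction is +13.2 kcal/mol, and four of five run from +11.6 kcal/mol to +14.5 kcal/mol; here it lies under that range. A margin of 1.6 kcal/mol around the electronic barrier plus 13.2 kcal/mol took in at least four in five of these reactions: keep it for a further reaction. Here: 7.5 kcal/mol plus 13.2 kcal/mol makes 20.7 kcal/mol, against 18.5 kcal/mol computed: 2.2 kcal/mol apart, outside the margin.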